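In `CO[C:7]1=[CH:6][C@@H:9](c2ccccc2)[O:3][C:4](=O)[CH2:8]1>>CO[C:7](/[CH:6]=[CH:9]\c1ccccc1)=[CH2:8].O=[C:4]=[O:3]`, a methoxy group sits on C7, a phenyl group and one hydrogen sit on C9, a carbonyl oxygen sits on C4, and C8 is a methylene carbon with two hydrogens. As drawn, from left to right, this step is a retro-hetero-Diels-Alder loss of carbon dioxide from a 3,6-dihydro-2-pyranone to a diene. The reactant `CO[C:7]1=[CH:6][C@@H:9](c2ccccc2)[O:3][C:4](=O)[CH2:8]1` is a six-membered ring that holds one oxygen atom and five carbon atoms. Read round the ring, C7 carries a double bond to C6, C6 bears one hydrogen and is joined to C9, C9 is joined to O3, O3 is joined to C4, C4 is joined to C8, and C8 is joined back to C7. C4 is the carbonyl carbon of an ester group, with O3 as its ring oxygen. C9 is a stereocentre in the reactant, and the methylene carbon C8 stands between the carbonyl carbon C4 and the methoxy-bearing carbon C7. Two products stand on the right: the diene `CO[C:7](/[CH:6]=[CH:9]\c1ccccc1)=[CH2:8]` and carbon dioxide `O=[C:4]=[O:3]`. Each of the six ring bonds changes. Two of them break. C8-C4 breaks, which parts the methylene carbon from the carbonyl carbon. C9-O3 breaks, which parts the phenyl-bearing carbon from the ring oxygen. No bond forms between atoms that were apart in the reactant; the other changes lie in bonds that are already there. C8-C7 rises to a double bond, and C8 becomes the methylene end of the diene. C6-C9 rises to a double bond, and C9 becomes the other end of the diene, still with its phenyl group and its hydrogen. C7-C6 drops to a single bond, the central bond of the diene. O3-C4 rises to a double bond, and with the carbonyl oxygen already on C4 the departing fragment is carbon dioxide, in which C4 has two double bonds to oxygen. The methoxy group stays on C7, now an inner carbon of the diene, and C6 keeps its one hydrogen as the other inner carbon. As drawn, C9 is a doubly bonded carbon in the diene and a stereocentre no longer. A bond's progress is the share made of its change in Wiberg bond order from end to end of the path; the energies, electronic, in the gas phase, at B3LYP-D3(BJ)/def2-SVP, count from the minimum at the reactant end of the path. 27.5 kcal/mol up to the saddle point, -4.5 kcal/mol from end to end of the path. The saddle point has C8-C4 at 1.68 Å (bond order 0.72) and C9-O3 at 2.28 Å (bond order 0.22). 50%: so far, on the mean, the two breaking bonds have come at the saddle point; over 409 steps of the class, computed alike, the median is 53%, and the middle eight tenths run from 50% to 56%: this step lies at the lower edge of that span, within a point of its end. These steps split at their median reaction energy, -0.4 kcal/mol: the half with the lower reaction energies has its saddle points at a median of 53%, the other half at 54%: within a point of each other: in this class the two halves do not part; this step is of the half with the lower reaction energies. Three classes computed alike, in the order of their median reaction energies, each with that median and with the median of how far the bonds have come at its saddle points: a diimide reduction of an alkyne, 67 steps: -89.5 kcal/mol, 15%; a six-electron ring closure of a dienylketene to a cyclohexa-2,4-dienone, 94 steps: -28.2 kcal/mol, 28%; this step's class, 409 steps: -0.4 kcal/mol, 53%. Of every 100 steps of this step's class 0 have the bond in C8-C4's place further along at the saddle point, 100 the one in C9-O3's place, and in 0 the two are level or no call can be made; in this step C9-O3 is the further along. Within 3 points of the median of this step's class: there lie eight of ten or more of its steps, and so much a next step of the class has to allow for.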